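`c1csc([C:9]#[N+:7][O-:3])c1.C[C:6](C1CC1)=[S:5]`

Five atoms make up the ring in which the bonds change: C9, N7, O3, C6 and S5. Let us write the step on the board, labels and all: `c1csc([C:9]#[N+:7][O-:3])c1.C[C:6](C1CC1)=[S:5]>>C[C@@:6]1(C2CC2)[O:3][N:7]=[C:9](c2cccs2)[S:5]1`. The step drawn here, read from left to right, is a 1,3-dipolar cycloaddition of a nitrile oxide to a thiocarbonyl group. In the nitrile oxide, C9 carries the thiophene ring and is drawn with a triple bond to N7; N7 bears the formal positive charge and O3 the formal negative one. In the thiocarbonyl compound, C6 carries a methyl group and a cyclopropyl group and is drawn with a double bond to S5.

Now we read across the arrow. The ring of the product runs C6, O3, N7, C9, S5 and back to C6. Two bonds form: C9-S5 and O3-C6. S5-C6 drops to a single bond. C9-N7 is drawn triple on the left and double on the right. C6 ends up with four different groups on it: methyl, cyclopropyl, O3 and S5.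

Along the path the bonds change in one stage. The setting, unless another is named: electronic energy, B3LYP-D3(BJ)/def2-SVP, the gas phase, with a barrier measured from the complex of the two partners. Charges are IAO charges and bond orders are Wiberg bond orders in the IAO basis.

We walk the path from the reactant end, and we keep our eyes on the atoms of the new bonds, C9 with S5 and O3 with C6. At 26% of the stretch of the path in which the bonds change, the electronic energy at B3LYP-D3(BJ)/def2-SVP in the gas phase is 9.9 kcal/mol above the complex of the two partners, with C9-S5 at 2.55 Å (bond order 0.18), O3-C6 at 2.41 Å (0.14).

Where on this stretch does the transition state lie? The transition state comes at 36% of the stretch of the path in which the bonds change. And what do C9-S5 and O3-C6 look like at that point? At 36% of the stretch of the path in which the bonds change, the electronic energy at B3LYP-D3(BJ)/def2-SVP in the gas phase is 10.6 kcal/mol above the complex of the two partners, with C9-S5 at 2.44 Å (bond order 0.28), O3-C6 at 2.31 Å (0.21).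

How high is the climb to it? The calculation arrives at a barrier of 10.6 kcal/mol at B3LYP-D3(BJ)/def2-SVP in the gas phase, in electronic energy, above the complex of the two partners. Right beside it stands a barrier of 11.8 kcal/mol at ωB97M-V/def2-TZVP//B3LYP-D3(BJ)/def2-SVP in the gas phase, in electronic energy, above the complex of the two partners.

Is this transition state early or late? Early or late is judged here by the bond orders: on average the two forming bonds have come 26% of their way at the transition state (early under 40%, late over 60%), which makes it early; the place on the way, in per cent of the stretch, is a second measure.

We go on down the other side of the saddle point. The atoms to watch are still C9, S5, O3 and C6. At 99% of the stretch of the path in which the bonds change, the electronic energy at B3LYP-D3(BJ)/def2-SVP in the gas phase is 21.7 kcal/mol below the complex of the two partners, with C9-S5 at 1.86 Å (bond order 0.97), O3-C6 at 1.51 Å (0.86). From the point at 99% of that stretch the energy has 6.1 kcal/mol yet to fall to the minimum at the product end of the path. For the step as a whole, the calculation gives a reaction energy of -27.8 kcal/mol at B3LYP-D3(BJ)/def2-SVP in the gas phase, in electronic energy, between the minima at the two ends of the path. For steps of this kind the more reliable ωB97M-V/def2-TZVP puts the reaction energy about 10 kcal/mol lower than B3LYP-D3(BJ)/def2-SVP does, which would make it about -38 kcal/mol for this step.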